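In the azide `Fc1c(F)c(F)c([N:9]=[N+:5]=[N-:1])c(F)c1F`, N9 carries a pentafluorophenyl ring, N1 is the terminal nitrogen and N5 stands between them. In the alkyne `FC(F)(F)OC[C:6]#[CH:4]`, C4 is the terminal carbon and carries a hydrogen, while C6 carries a methylene group whose oxygen bears a trifluoromethyl group. No fluorine stands on a reacting atom: five sit on the aromatic ring attached to N9, and three on the carbon beyond the oxygen. The step as drawn is `Fc1c(F)c(F)c([N:9]=[N+:5]=[N-:1])c(F)c1F.FC(F)(F)OC[C:6]#[CH:4]>>Fc1c(F)c(F)c(-[n:9]2[n:5][n:1][cH:4][c:6]2COC(F)(F)F)c(F)c1F`.

As drawn, from left to right, this step is a 1,3-dipolar cycloaddition of an azide to an alkyne.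

The new bonds are N9-C6 and N1-C4, each joining one end of the azide to one carbon of the alkyne. The product contains a five-membered ring of N9, N5, N1, C4 and C6, in which C6 keeps the methylene group and stands next to N9, and C4 keeps its hydrogen and stands next to N1.

The saddle point and the minima on both sides were optimised at B3LYP-D3(BJ)/def2-SVP, and each other level discussed here is a single point on those geometries. The structures leave several matters open. How high is the barrier to this ring closure? What does another functional on the same basis set give? And what of a level that differs in basis set as well?

As a convention, unless something else is named, an energy here is an electronic energy at B3LYP-D3(BJ)/def2-SVP in the gas phase and a barrier is counted from the separated molecules.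

The calculation finds a barrier that comes to 7.4 kcal/mol in electronic energy above the separated molecules at B3LYP-D3(BJ)/def2-SVP in the gas phase. The step as a whole comes with a reaction energy that comes to -73.4 kcal/mol in electronic energy between the separate, relaxed molecules of the two sides at B3LYP-D3(BJ)/def2-SVP in the gas phase.

Another functional on the same basis set is next, PBE0-D3(BJ)/def2-SVP. This single point gives a barrier that comes to 7.9 kcal/mol in electronic energy above the separated molecules at PBE0-D3(BJ)/def2-SVP//B3LYP-D3(BJ)/def2-SVP in the gas phase. Set against B3LYP-D3(BJ)/def2-SVP, PBE0-D3(BJ)/def2-SVP//B3LYP-D3(BJ)/def2-SVP moves the barrier, counted from the separated molecules, by 0.5 kcal/mol: the two values count as about the same; both barriers are in electronic energy in the gas phase. For the step as a whole, the same single point carries a reaction energy that comes to -81.9 kcal/mol in electronic energy between the separate, relaxed molecules of the two sides at PBE0-D3(BJ)/def2-SVP//B3LYP-D3(BJ)/def2-SVP in the gas phase.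

The remaining level changes functional and basis set at once: ωB97X-D/def2-TZVP. Here the saddle point stands at a barrier that comes to 17.3 kcal/mol in electronic energy above the separated molecules at ωB97X-D/def2-TZVP//B3LYP-D3(BJ)/def2-SVP in the gas phase. For the step as a whole, the entry is a reaction energy that comes to -72.5 kcal/mol in electronic energy between the separate, relaxed molecules of the two sides at ωB97X-D/def2-TZVP//B3LYP-D3(BJ)/def2-SVP in the gas phase. Set against B3LYP-D3(BJ)/def2-SVP, ωB97X-D/def2-TZVP//B3LYP-D3(BJ)/def2-SVP raises the barrier, counted from the separated molecules, by 9.9 kcal/mol; both barriers are in electronic energy in the gas phase.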